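`CC(=O)OC[S@@:6](=O)[O:7][CH2:3][CH:4]=[CH2:2]`

On the left of the drawing, S6 carries a doubly bonded oxygen, the singly bonded O7 and a methylene tied through an oxygen to an acetyl group, while O7 carries the allyl group, with C3 as its oxygen-bound methylene, C4 as its middle carbon with one hydrogen, and C2 as its terminal methylene: `CC(=O)OC[S@@:6](=O)[O:7][CH2:3][CH:4]=[CH2:2]>>CC(=O)OC[S@:6](=O)([CH2:2][CH:4]=[CH2:3])=[O:7]`.

As drawn, from left to right, this step is a [2,3] rearrangement of an allyl sulfinate to an allyl sulfone.

The reactant is a sulfinate ester, with O7 standing between S6 and the allyl chain. The product is a sulfone, in which S6 holds two doubly bonded oxygens, one of them O7, along with the acetoxymethyl group and the allyl group. Sulfur has three neighbours on the left and four on the right. C2-S6 is the new bond, and C3-O7 breaks. C2-C4 drops to a single bond, C4-C3 rises to a double bond, and O7-S6 rises to a double bond. In the product, C2 is the methylene on sulfur and C3 is the terminal methylene. At the transition state the reacting atoms form a ring of five atoms.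

One set of geometries, optimised at B3LYP-D3(BJ)/def2-SVP, serves both levels; electronic energies in the gas phase are used throughout; reaction energies are differences between the reactant and the product, each at its lowest located minimum. For this step the calculation gives a reaction energy of 1.4 kcal/mol at B3LYP-D3(BJ)/def2-SVP and of -12.9 kcal/mol at B3LYP-D3(BJ)/def2-TZVP; the shift is -14.3 kcal/mol; so the reaction energy changes sign with the level. Among the 97 steps counted for this class, the median shift is -14.5 kcal/mol, with eight of ten between -15.4 kcal/mol and -13.2 kcal/mol; this step is among those counted and lies inside that span. For a further step of this class, the reaction energy at B3LYP-D3(BJ)/def2-TZVP is estimated as the one at B3LYP-D3(BJ)/def2-SVP less 14.5 kcal/mol, give or take 1.3 kcal/mol, as far as that span reaches from the median; the margin tells how well the one level can stand in for the other in this class, not how accurate either is. Applied to this step, the rule turns 1.4 kcal/mol into -13.1 kcal/mol (less 14.5 kcal/mol), where B3LYP-D3(BJ)/def2-TZVP gives -12.9 kcal/mol, 0.2 kcal/mol away, inside the margin.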